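Question: for the step `COC(=O)[C:5]#[N+:9][N-:3]C.CCN(C)[C:7]#[N:4]>>CCN(C)[c:7]1[n:3](C)[n:9][c:5](C(=O)OC)[n:4]1`, which bonds change, how far has each come at the transition state, and how high is the barrier?

The ring in which the bonds change has five atoms: N3, N9 and C5 from one molecule, N4 and C7 from the other. As drawn, from left to right, this step is a 1,3-dipolar cycloaddition of a nitrile imine to a cyano group. Partner A is `C[N-:3][N+:9]#[C:5]C(=O)OC`, which bears N3, C5 and N9, and partner B is `CCN(C)[C:7]#[N:4]`, which bears N4 and C7. In partner A, C5 carries the ester group, N9 stands between C5 and N3 with a formal positive charge, and N3 carries a methyl group and a formal negative charge. In partner B, C7 carries a nitrogen with a methyl and an ethyl group, and N4 is the terminal nitrogen of the triple bond. Two bonds form: C5-N4 joins the ester-bearing carbon to the cyano nitrogen, and N3-C7 joins the methylated nitrogen to the cyano carbon. The triple bonds C5-N9 and N4-C7 of the drawing end up as bonds of the new five-membered ring, where C7 keeps its amino group and C5 its ester group. Do the two new bonds grow at one pace, or does one of them run ahead? Where on the path does the saddle point lie? What does each partner pay to take up its shape there?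

The optimised saddle point has a single imaginary frequency of 298i cm-1, and its ring shows C5-N4 at 1.98 Å and N3-C7 at 2.94 Å at the transition state. The product ring has C5-N4 at 1.36 Å at the product end of the path and N3-C7 at 1.37 Å.

The charges are IAO charges and the bond orders are of Wiberg's kind, in the IAO basis, at B3LYP-D3(BJ)/def2-SVP. In terms of bond order, the saddle point has a bond order of 0.32 for C5-N4 at the transition state and a bond order of 0.05 for N3-C7. The bonds drawn triple in the partners stand at a bond order of 1.94 for C5-N9 and a bond order of 2.54 for N4-C7. C5-N4 has made 25% of its change in bond order, and N3-C7 has made 4% of its change in bond order. Along the path N3-C7 lags behind C5-N4. The path runs in two stages through a single transition state, with no minimum between them. The saddle point is early, and the two forming bonds have made 15% of their change in bond order on average at the transition state.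

Which pairing of frontier orbitals lies closer in energy? The gap from the HOMO of partner A to the LUMO of partner B at B3LYP-D3(BJ)/def2-SVP, 7.5 eV, is larger than the gap from the HOMO of partner B to the LUMO of partner A at B3LYP-D3(BJ)/def2-SVP, 5.3 eV.

What remains is the energy. What follows is electronic energy with zero-point energy at ωB97M-V/def2-TZVP on geometries from B3LYP-D3(BJ)/def2-SVP in the gas phase, with each barrier counted from the complex of the two partners, wherever nothing else is named. On the cost of bending, the electronic distortion energy of partner B at B3LYP-D3(BJ)/def2-SVP in the gas phase, 0.8 kcal/mol, is smaller than that of partner A, 13.3 kcal/mol. Against those costs stands an electronic interaction energy of -11.4 kcal/mol between the two distorted partners at the transition state at B3LYP-D3(BJ)/def2-SVP in the gas phase. The climb to the saddle point comes out as a 14.8 kcal/mol barrier above the complex of the two partners, in electronic energy with zero-point energy at ωB97M-V/def2-TZVP//B3LYP-D3(BJ)/def2-SVP in the gas phase. The step ends with a reaction energy that comes to -76.4 kcal/mol between the minima at the two ends of the path, in electronic energy with zero-point energy at ωB97M-V/def2-TZVP//B3LYP-D3(BJ)/def2-SVP in the gas phase.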